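`C[S@@:9](=[O:5])[C@:4](C)(C=O)[CH3:3]`

Notes to self on this one. H3-O5 has to form, H3-C3 has to break and C4-S9 has to break, in `C[S@@:9](=[O:5])[C@:4](C)(C=O)[CH3:3]>>C[S:9][OH:5].C[C:4](C=O)=[CH2:3]`. The step drawn here, read from left to right, is a sulfoxide syn elimination.

One molecule goes in: `C[S@@](=O)C(C)(C)C=O`. Its sulfur, S9, is a stereocentre as drawn and carries three things: a methyl group, the oxygen O5 and the carbon C4. C4 has no hydrogen on it. It is a quaternary carbon bearing S9, a formyl group, one unlabelled methyl group and C3, which is a methyl carbon too. The two methyl groups on C4 are the same group as drawn, and the labels simply pick one of them to supply the hydrogen H3. The other two hydrogens on C3 carry no label.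

Read the reacting atoms as a chain: H3 is bonded to C3, C3 to C4, C4 to S9, and S9 to O5. The two ends of that chain, H3 and O5, are the atoms that bond. So H3-O5 forms, H3-C3 breaks and C4-S9 breaks. C3-C4 rises to a double bond, and S9-O5 drops to a single bond. The formyl group and the methyl groups are spectators, and O5 stays on S9.

Two molecules come out. In `C[S:9][OH:5]`, S9 now bears its methyl group and O5, and O5 bears the former H3. In `[CH2:3]=[C:4](C)C=O`, the new double bond joins C4, still holding the formyl group and the remaining methyl group, to C3, now a methylene end. In the transition state for this step, the formyl group's carbonyl is s-cis to the forming C3-C4 double bond.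

On geometries from B3LYP-D3(BJ)/def2-SVP throughout: electronic energies in the gas phase, with barriers from the reactant at its lowest located minimum. This step's barrier reads 15.0 kcal/mol at B3LYP/def2-SVP and 15.5 kcal/mol at B3LYP-D3(BJ)/def2-SVP, a move by +0.5 kcal/mol. For that change the class's median is +0.7 kcal/mol over 60 steps computed alike; eight of ten lie between -0.4 kcal/mol and +1.4 kcal/mol; this step lies inside that span. A next step of this class computed alike: its barrier at B3LYP/def2-SVP plus the class's median, give or take 1.1 kcal/mol, is what to expect at B3LYP-D3(BJ)/def2-SVP: it held in eight of ten or more of these steps. On this step itself 15.0 kcal/mol with the median added gives 15.7 kcal/mol, 0.2 kcal/mol from the 15.5 kcal/mol at B3LYP-D3(BJ)/def2-SVP: within that allowance; with nothing added the two barriers lie 0.5 kcal/mol apart; this step is itself among the 60 steps counted. This step's barrier is better taken from ωB97M-V/def2-TZVP, which on the same geometries gives 31.1 kcal/mol.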